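Which groups sit at the reacting atoms? In `O=[C:3]=[CH:7]Br.COc1ccccc1[CH:4]=[O:1]>>COc1ccccc1[C@@H:4]1[C@@H:7](Br)[C:3](=O)[O:1]1`, C7 carries a bromine and a hydrogen and is doubly bonded to C3, and C3 bears a doubly bonded oxygen of its own. C4 carries a hydrogen and a benzene ring and is doubly bonded to O1. A methoxy group stands on the ring carbon next to the one that bears C4.

The step drawn here, read from left to right, is a [2+2] cycloaddition of a ketene with a carbonyl compound to a beta-lactone.

What are the molecules on the two sides? The left side has two: the ketene, with bromine on its end carbon, and the aldehyde. The right side has one, the beta-lactone, and it contains every atom of both.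

Which bonds are new, and which are gone? Two bonds form. C7-C4 joins the carbon that bears the bromine to the carbon that bears the benzene ring. C3-O1 joins the carbonyl carbon of the ketene to the oxygen of the aldehyde. C7-C3 drops to a single bond, and C4-O1 drops to a single bond.

What does the product have that neither partner has? Its drawing shows a four-membered ring with one oxygen in it. C4 and C7 are stereocentres there, each drawn with a defined configuration.

The two levels differ in how the energy is computed, not in the structures: the geometries are those of B3LYP-D3(BJ)/def2-SVP; electronic energies in the gas phase are used throughout; by reaction energy is meant the difference between the separate, relaxed molecules of the two sides. At B3LYP-D3(BJ)/def2-SVP this step's reaction energy is -33.6 kcal/mol; at B3LYP-D3(BJ)/def2-TZVP it is -28.5 kcal/mol: a shift of +5.1 kcal/mol. For this class (383 counted steps), the shift has its median at +6.3 kcal/mol; +5.4 kcal/mol to +7.4 kcal/mol holds eight of ten; this step, one of those counted, lies under that span. For a further step of this class, add 6.3 kcal/mol to the value at B3LYP-D3(BJ)/def2-SVP, and the result estimates that step's reaction energy at B3LYP-D3(BJ)/def2-TZVP, usually to within 1.1 kcal/mol (how far that span reaches from its median); the margin tells how well the one level can stand in for the other in this class, not how accurate either is. Worked on this step, -33.6 kcal/mol plus 6.3 kcal/mol makes -27.3 kcal/mol; the calculation at B3LYP-D3(BJ)/def2-TZVP has -28.5 kcal/mol, a gap of 1.2 kcal/mol, outside the margin.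

How often such an estimate holds was counted on some computed cases of the class; for further cases it may hold less often.

On the same geometries the more reliable ωB97M-V/def2-TZVP gives this step a reaction energy of -35.8 kcal/mol.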